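`C[CH2:6][C:5](C)(C[NH2:4])[CH:9]=[O:8]`

Start with what sits on C5 in the drawn reactant. This carbon carries four groups: a methyl group, an ethyl group joined through C6, a formyl group made of C9 and O8, and an aminomethyl arm that ends in N4. Here is the step as drawn: `C[CH2:6][C:5](C)(C[NH2:4])[CH:9]=[O:8]>>C[CH2:6][CH:9]([OH:8])[C:5]1(C)C[NH:4]1`.

What has changed from left to right? C9-C6 forms and C5-C6 breaks, so you see the ethyl group move from C5 to C9. C5-N4 forms, and that closes a three-membered ring of C5, the methylene carbon and N4. N4-H4 breaks, O8-H4 forms, and C9-O8 drops to a single bond, which leaves a hydroxyl group on C9. Three bonds form and two break in the same step. At the saddle point, the reacting atoms form a ring of six atoms.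

Where was that saddle point found? It and the minima on both sides were optimised at B3LYP-D3(BJ)/def2-SVP, and every other level here is a single point on those geometries. So how high is the barrier, and how far does the number differ from level to level? The level is B3LYP-D3(BJ)/def2-SVP in the gas phase and the energies are given in electronic energy, unless something else is named; a barrier is counted from the minimum at the reactant end of the path. The calculation puts the step at a barrier of 65.3 kcal/mol in electronic energy above the minimum at the reactant end of the path at B3LYP-D3(BJ)/def2-SVP in the gas phase. With the dispersion term left out, you get a barrier of 64.3 kcal/mol in electronic energy above the minimum at the reactant end of the path at B3LYP/def2-SVP//B3LYP-D3(BJ)/def2-SVP in the gas phase. The third level brings a change of functional and of basis set, and there you find a barrier of 68.6 kcal/mol in electronic energy above the minimum at the reactant end of the path at ωB97M-V/def2-TZVP//B3LYP-D3(BJ)/def2-SVP in the gas phase.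

What about the two ends of the path? Between them, you start from a 15.5 kcal/mol reaction energy in electronic energy between the minima at the two ends of the path at B3LYP-D3(BJ)/def2-SVP in the gas phase. With the dispersion term left out, you have a 13.8 kcal/mol reaction energy in electronic energy between the minima at the two ends of the path at B3LYP/def2-SVP//B3LYP-D3(BJ)/def2-SVP in the gas phase. The third level comes with a 13.6 kcal/mol reaction energy in electronic energy between the minima at the two ends of the path at ωB97M-V/def2-TZVP//B3LYP-D3(BJ)/def2-SVP in the gas phase.

Now set the barriers against the level of the geometry. What does the dispersion term do here? At B3LYP-D3(BJ)/def2-SVP, in electronic energy, the D3(BJ) dispersion term raises the barrier, counted from the minimum at the reactant end of the path, by 1.1 kcal/mol. And the third level? Set against B3LYP-D3(BJ)/def2-SVP, ωB97M-V/def2-TZVP//B3LYP-D3(BJ)/def2-SVP raises the barrier, counted from the minimum at the reactant end of the path, by 3.2 kcal/mol, both in electronic energy in the gas phase.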